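On both sides of the step the pyrrole ring and its fused six-membered ring keep the same ethyl ester, ring methyl and phenyl group, and the metal keeps its pincer and its carbon monoxide. The step reads: `CCOC(=O)c1[nH]c2c(c1C)[C:2](=[O:5])C[C@@H](c1ccccc1)C2.[RuH2:1]<-1<-2(<-[P](CC[NH:4]2CC[P]1(C)C)(C)C)<-[C-]#[O+]>>CCOC(=O)c1[nH]c2c(c1C)[C@@H:2]([O-:5])C[C@@H](c1ccccc1)C2.[RuH+:1]<-1<-2(<-[C-]#[O+])<-[NH:4](CC[P]2(C)C)CC[P]1(C)C`

The step is the shift of a hydride from a pincer complex of ruthenium to a carbonyl group, as far as the ion pair. By the drawing, C2-H1 forms, and Ru1-H1 breaks. OrbMol v2 (a neural network potential) yielded the energies and coordinates. In the starting complex Ru1 carries carbon monoxide and an amine pincer with two dimethylphosphino arms. Ru1 also carries the hydride H1 and a second hydride, and N4 of the pincer carries H4. An arrow in the drawing is a bond whose two electrons come from the ligand. The two molecules form one complex at the start. This is a single step of the cycle, from a complex taken as already formed. The acceptor is the ketone on the six-membered ring, with C2 bonded to O5 and attached to the pyrrole ring.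

The forecaster had the structures, the type of step, the method and a remark on the start, and no number. The forecaster reasoned that the hydrides held opposite one another on the metal left H1 strongly hydridic and loosely held, and that the electron-rich phosphino arms and the neutral amine kept Ru1 a good donor despite the carbon monoxide. It expected H4 to stay on N4 and to hydrogen-bond to O5, steering the carbonyl into an outer-sphere position and stabilising the developing alkoxide. It judged the acceptor the weak point, since C2 was conjugated with the electron-rich pyrrole and the ketone behaved somewhat like a vinylogous amide, with the ester offsetting this only partly. It reasoned that separating charge in the gas phase cost energy, but that the hydrogen bond and electrostatic attraction held the pair tightly and that the metal gained from losing its opposed hydrides. The forecaster therefore expected a moderately uphill step with a modest barrier. It further judged that such an uphill step implied a late saddle point lying only a little above the ion pair, with C2-H1 already fairly short and Ru1-H1 somewhat stretched.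

OrbMol v2 was fitted to ωB97M-V/def2-TZVPD, and a small network taught at that level on like steps corrected the electronic energies. Zero-point energy is left out of the electronic energies, and a hydrogen moves in this step. The measure is gas-phase electronic energy, from the starting form. The step passes over a 12.0 kcal/mol barrier. Only one starting conformer and arrangement of the partners was followed. The guess for the barrier, 13.0 kcal/mol, was 1.0 kcal/mol too high. The step ends 10.8 kcal/mol above its start, and the guess for end minus start, 8.0 kcal/mol, lay 2.8 kcal/mol too low. In one direction, forward or back, the barrier lies near the method's error.

The geometry begins with the moving hydrogen. At the top C2-H1 reads 1.52 Å, and for C2-H1 at the saddle the guess, 1.52 Å, equals what was computed. Ru1-H1 is 1.75 Å at the top, and the guess of 1.87 Å for Ru1-H1 at the transition state came out 0.12 Å too long. The angle Ru1-H1-C2 is 145° at the top. O5-C2 stands at 1.27 Å at the top. The amine side carries its own contact. O5···H4 measures 1.87 Å at the top, and N4-H4 is 1.03 Å at the top. The angle N4-H4-O5 is 155° at the top. At the top Ru1-N4 measures 2.18 Å. At the end H1 still bridges to Ru1, although the drawing gives no bond. H4 stays on N4, and at the end it holds O5 in an ion pair, and its own move was not followed. Bond lengths at the start and the end are left out, as too few were checked.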